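For the step `[CH:6]#[N+:3][NH-:8].C/[CH:9]=[CH:7]/C=O>>C[C@H:9]1[NH:8][N:3]=[CH:6][C@@H:7]1C=O`, how far apart do its barriers lie in two kinds of calculation on one set of geometries, and what allowance does that give for a next step of its class? In `[CH:6]#[N+:3][NH-:8]`, C6 carries one hydrogen and is triply bonded to N3, which has the formal positive charge; N8, next to N3, carries one hydrogen and the formal negative charge. In `C/[CH:9]=[CH:7]/C=O`, the double bond C7-C9 has a methyl group on C9 and an aldehyde group on C7. As drawn, from left to right, this step is a 1,3-dipolar cycloaddition of a nitrile imine to an alkene. Two bonds form, C6-C7 and N8-C9, while C7-C9 drops to a single bond and C6-N3 drops to a double bond. In the product both formal charges are gone, and a new five-membered ring holds the methyl group on C9, next to N8, and the aldehyde group on C7, next to C6; C9 and C7 are now stereocentres. The geometries come from B3LYP-D3(BJ)/def2-SVP; the barriers, electronic energies in the gas phase, count from the separated molecules. This step's barrier is 2.9 kcal/mol at B3LYP-D3(BJ)/def2-SVP and 5.2 kcal/mol at B3LYP-D3(BJ)/def2-TZVP: it moves by +2.3 kcal/mol. Its class, 175 steps computed alike, has a median of +2.6 kcal/mol for that change, with eight of ten from +2.1 kcal/mol to +3.9 kcal/mol: this step lies inside that span. The barrier at B3LYP-D3(BJ)/def2-TZVP of a next step computed alike is estimated by its barrier at B3LYP-D3(BJ)/def2-SVP with the class's median added, give or take 1.3 kcal/mol: of the steps counted, eight of ten or more bear that out. With nothing added this step's barrier at B3LYP-D3(BJ)/def2-SVP lies 2.3 kcal/mol from the one at B3LYP-D3(BJ)/def2-TZVP; the class's median brings it to 5.5 kcal/mol, which is 0.3 kcal/mol off: within the allowance. The 175 steps counted include this step.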